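Which bonds change in this step, and how high is its barrier? In the reactant `O=[C:1]1[CH:5]=[C:3](C(F)(F)F)[C@H:4]1c1ccco1`, C4 bears one hydrogen and a furan ring, joined through the carbon next to the furan oxygen, and the neighbouring C3 bears the trifluoromethyl group. C5, the other neighbour of C3, bears one hydrogen and is double-bonded to C3. C1 is the carbonyl carbon, bonded to both C5 and C4. The ring has four carbon atoms. C4 is the stereocentre of the reactant. The product is `O=[C:1]=[CH:5]/[C:3](C(F)(F)F)=[CH:4]/c1ccco1`. The step drawn here, read from left to right, is an electrocyclic ring opening of a cyclobutenone to a vinylketene. C1-C4 breaks, and the ring is open. C1-C5 rises to a double bond, and C1 now carries two double bonds, one to oxygen and one to C5. C3-C4 rises to a double bond, with the trifluoromethyl group on C3 and the furan ring on C4, while C5-C3 drops to a single bond. C5 and the furan ring are drawn trans across C3-C4. The geometries come from B3LYP-D3(BJ)/def2-SVP; the barriers, electronic energies in the gas phase, count from the minimum at the reactant end of the path. At B3LYP-D3(BJ)/def2-SVP this step's barrier is 18.9 kcal/mol, at B3LYP-D3(BJ)/def2-TZVP 17.8 kcal/mol: a move by -1.1 kcal/mol. Among the 96 steps of its class computed alike the median move is -1.4 kcal/mol; between -1.9 kcal/mol and -1.1 kcal/mol lie eight of ten: this step lies at the upper edge of that span. For a next step computed alike expect the barrier at B3LYP-D3(BJ)/def2-TZVP within 0.5 kcal/mol of its barrier at B3LYP-D3(BJ)/def2-SVP plus the class's median: of the steps counted, eight of ten or more bear that out. Left as it stands, this step's 18.9 kcal/mol at B3LYP-D3(BJ)/def2-SVP lies 1.1 kcal/mol from its barrier at B3LYP-D3(BJ)/def2-TZVP; with the median added the sum reads 17.5 kcal/mol and misses by 0.3 kcal/mol: within the allowance. The 96 steps counted include this step.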